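`COC(=O)[C:9]#[C:4][CH2:1][O:8][CH:2]=[CH2:3]`

Start with what sits at the reacting atoms, class: an ester group on C9, a vinyl group on O8, and a methylene carbon, C1, between O8 and the alkyne carbon C4. You can read all of that from the reaction as drawn: `COC(=O)[C:9]#[C:4][CH2:1][O:8][CH:2]=[CH2:3]>>COC(=O)[C:9]([CH2:3][CH:2]=[O:8])=[C:4]=[CH2:1]`. The step drawn here, read from left to right, is a propargyl Claisen-type [3,3]-sigmatropic rearrangement to an allene.

What kind of molecule is the reactant? It is an ether. O8 joins the vinyl carbons C2 and C3 on one side to the propargyl methylene C1 on the other. C1 is bonded to C4, and C4 is triply bonded to C9, so the alkyne has the methylene at one end and the ester group at the other. Look at what each reacting atom bears: C3 is a methylene end with two hydrogens, C2 has one hydrogen, C1 has two, and C4 and C9 have none.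

Which bonds change? C3-C9 forms, a new carbon-carbon bond between the vinyl end and the alkyne carbon that bears the ester group. O8-C1, the ether link to the methylene, breaks. One bond forms, one breaks, and the others change order. C2-O8 rises to a double bond. C3-C2 drops to a single bond. C1-C4 rises to a double bond. C4-C9, a triple bond in the reactant, drops to a double bond. At the saddle point the reacting atoms form a ring of six atoms: O8, C1, C4, C9, C3 and C2.

And what is new in the product? An aldehyde, with C2 as its carbon and O8 as its oxygen, and an allene along C1, C4 and C9. C9 now bears the ester group and the methylene C3, which links it to the aldehyde; C1 is the methylene end of the allene.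

On geometries from B3LYP-D3(BJ)/def2-SVP throughout: electronic energies in the gas phase, with barriers from the reactant at its lowest located minimum. From M06-2X/def2-TZVP to ωB97M-V/def2-TZVP this step's barrier goes from 30.7 kcal/mol to 29.3 kcal/mol: by -1.4 kcal/mol. Among the 112 steps of its class computed alike the median move is -1.2 kcal/mol; between -1.8 kcal/mol and -0.9 kcal/mol lie eight of ten: this step lies inside that span. A next step of this class computed alike: its barrier at M06-2X/def2-TZVP plus the class's median, give or take 0.6 kcal/mol, is what to expect at ωB97M-V/def2-TZVP: it held in eight of ten or more of these steps. This step's own sum, 29.5 kcal/mol, misses its barrier at ωB97M-V/def2-TZVP by 0.2 kcal/mol: within the allowance; with nothing added the two barriers lie 1.4 kcal/mol apart; this step is one of the 112 steps counted.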